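Let us put the step on the board and look at it for a while: `C/[N:5]=[CH:3]/[CH:2]=[CH:6]\[O:8][C:4](=O)c1ccccc1Cl>>C[N:5](/[CH:3]=[CH:2]\[CH:6]=[O:8])[C:4](=O)c1ccccc1Cl`.

The forecaster pictured the lone pair of the imine nitrogen adding to the ester carbonyl, while the carbon-oxygen bond of the ester would lengthen.

The step drawn here, read from left to right, is a 1,5-shift of an acyl group from oxygen to nitrogen.

Let us walk along the drawing. C4 is the carbonyl carbon of the ester, and it carries the chlorinated benzene ring. O8 links C4 to the chain at C6, and the chain runs through C2 and C3 to N5, which bears the methyl group. On the right-hand side, N5-C4 forms and O8-C4 breaks. Along the chain, N5-C3 drops to a single bond and C3-C2 rises to a double bond. C2-C6 drops to a single bond and C6-O8 rises to a double bond.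

What goes into the height of the barrier? The forecaster judged the nitrogen to be only moderately nucleophilic. It reasoned that the chain would hold that nitrogen in an ideal position for attack. The forecaster thought the departing oxygen a good leaving group, since the developing negative charge should spread over the conjugated chain. The barrier was expected to be that of a neutral, uncatalysed step with such a leaving group.

And the shape of the saddle point? The forecaster expected a clearly exothermic step, because the product should gain an amide and a conjugated aldehyde. It reasoned that such a step should place the transition state roughly midway. The forecaster concluded that the transition state would be central, with both changing bonds clearly partial. It guessed that the breaking bond would be the shorter of the two, since the carbonyl carbon should be incompletely pyramidalised and the leaving bond only partly stretched.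

Now we turn to the calculation, and we begin by fixing our convention: barriers are counted from the reactant at its lowest located minimum; unless something else is named they are given in electronic energy, in the gas phase, at ωB97M-V/def2-TZVP//B3LYP-D3(BJ)/def2-SVP. Over the whole step we have a reaction energy of -5.9 kcal/mol in electronic energy between the separate, relaxed molecules of the two sides at ωB97M-V/def2-TZVP//B3LYP-D3(BJ)/def2-SVP in the gas phase. The saddle point between the two ends carries a single imaginary frequency of 295i cm-1. The path runs in one stage. The climb to that saddle point comes out as an 11.1 kcal/mol barrier in electronic energy above the reactant at its lowest located minimum at ωB97M-V/def2-TZVP//B3LYP-D3(BJ)/def2-SVP in the gas phase. The blind forecast of 26.0 kcal/mol for the barrier in electronic energy above the reactant at its lowest located minimum at ωB97M-V/def2-TZVP//B3LYP-D3(BJ)/def2-SVP in the gas phase came out 14.9 kcal/mol too high.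

Next we draw the geometry of the saddle point, beginning with the new bond. The optimised structure has N5-C4 measuring 1.88 Å at the transition state. The forecast of 1.95 Å for N5-C4 came out 0.07 Å too long, which counts as a hit. The product end of the path serves as our yardstick, with N5-C4 measuring 1.42 Å at the product end of the path.

We move across to the bond that is breaking. Its starting point is O8-C4 measuring 1.37 Å at the reactant end of the path, and the saddle point has O8-C4 measuring 1.50 Å at the transition state. The forecast of 1.85 Å for O8-C4 came out 0.35 Å too long.

That leaves the electronic look of the saddle point. Charges are IAO charges and bond orders are Wiberg bond orders in the IAO basis, at B3LYP-D3(BJ)/def2-SVP. At the nitrogen we write down N5 with a charge of -0.26 e at the reactant end of the path, then N5 with a charge of -0.17 e at the transition state. At the acyl carbon we write down C4 with a charge of 0.53 e at the reactant end of the path, then C4 with a charge of 0.50 e at the transition state.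

We go along the chain at the saddle point, starting from the nitrogen end, where we find N5-C3 with a bond order of 1.68 and C3-C2 with a bond order of 1.20. The oxygen end of the chain has C2-C6 with a bond order of 1.59 and C6-O8 with a bond order of 1.21.

Then we come to the reacting pair, with N5-C4 with a bond order of 0.43 and O8-C4 with a bond order of 0.76. N5-C4 makes up 88% of the stretching of the two forming and breaking bonds in the imaginary mode, and O8-C4 makes up 12% of the stretching of the two forming and breaking bonds in the imaginary mode. N5-C4 has covered 39% of the way to its product bond order at the transition state, and O8-C4 has covered 24% of the way to its product bond order. Across the pair, the two forming and breaking bonds have made 31% of their change in bond order on average. The blind forecast that the transition state would be central does not hold: the transition state is early.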